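Both reactions start from the same diene, `[CH2:5]=[CH:4][C:7](=[CH2:2])F`, with fluorine on C7, and they differ in the aldehyde. In `F[C:7]([CH:4]=[CH2:5])=[CH2:2].FC(F)[CH:6]=[O:1]>>FC(F)[C@@H:6]1[CH2:2][C:7](F)=[CH:4][CH2:5][O:1]1` the aldehyde `[O:1]=[CH:6]C(F)F` carries a difluoromethyl group on its carbonyl carbon C6; in the other member the aldehyde `[O:1]=[CH:6]c1ccccc1Cl` carries a 2-chlorophenyl group on that same atom. C6 gains a bond, C2-C6, and the varied group stands directly on this reacting atom. The other new bond, C5-O1, closes a six-membered ring. Each of C2-C7, C4-C5 and C6-O1 drops to a single bond, and C7-C4 rises to a double bond.

The forecaster reasoned that the electrophilicity of the carbonyl carbon would decide the barrier. From the structures one would expect the difluoromethyl group to pull density away from C6 and to make the aldehyde a better partner for the diene terminus. The 2-chlorophenyl group should stabilise the starting aldehyde through conjugation with the carbonyl. The forecaster thought that this conjugation would be partly given up at the transition state. The ring chlorine was mistakenly thought to be remote from C6, though it stands ortho to the aldehyde group. The forecaster expected the difluoromethyl member to have the lower barrier and expected a clear gap between the two. The level is ωB97M-V/def2-TZVP//B3LYP-D3(BJ)/def2-SVP in the gas phase, the energies are given in electronic energy and a barrier is counted from the separated molecules, unless something else is named. The blind forecast that the difluoromethyl member would have the lower barrier holds: the barrier in electronic energy above the separated molecules at ωB97M-V/def2-TZVP//B3LYP-D3(BJ)/def2-SVP in the gas phase for the difluoromethyl member, 18.4 kcal/mol, is lower than that for the 2-chlorophenyl member, 24.2 kcal/mol. As to size, the blind forecast of 4.0 kcal/mol for the gap by which the difluoromethyl member would lie below the other, both barriers taken in electronic energy above the separated molecules at ωB97M-V/def2-TZVP//B3LYP-D3(BJ)/def2-SVP in the gas phase, came out 1.8 kcal/mol too small, which counts as a hit.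

In the calculation, the barrier in electronic energy above the separated molecules at ωB97M-V/def2-TZVP//B3LYP-D3(BJ)/def2-SVP in the gas phase of the difluoromethyl member lies 5.8 kcal/mol below that of the 2-chlorophenyl member. For comparison, the barrier in electronic energy above the separated molecules at B3LYP-D3(BJ)/def2-SVP in the gas phase for the 2-chlorophenyl member, 19.0 kcal/mol, is higher than that for the difluoromethyl member, 12.0 kcal/mol.

What do the two transition states look like? The difluoromethyl member passes through an exo transition state with its reacting atoms in a ring of six atoms, and the 2-chlorophenyl member passes through an exo transition state with a ring of six atoms as well. The bond orders are of Wiberg's kind, in the IAO basis and the charges are IAO charges, at B3LYP-D3(BJ)/def2-SVP. The changed group stands on C6, and the bond to look at next is C2-C6. The two members are about the same in the share of its change in bond order that C2-C6 has made, the charge on C2, the charge on C5, the charge on C6 and the charge on O1, all at the transition state. The next bond to look at is C5-O1, between the diene end C5 and the carbonyl oxygen O1. The share of its change in bond order that C5-O1 has made at the transition state of the difluoromethyl member, 31%, is smaller than that at the transition state of the 2-chlorophenyl member, 41%. Within the difluoromethyl member, at the transition state of the difluoromethyl member, C5-O1 is less advanced than C2-C6.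

The step ends at the rings `F[C:7]1=[CH:4][CH2:5][O:1][C@H:6](C(F)F)[CH2:2]1` and `F[C:7]1=[CH:4][CH2:5][O:1][C@H:6](c2ccccc2Cl)[CH2:2]1`, each with fluorine on C7. Of the step as a whole, the reaction energy in electronic energy between the separate, relaxed molecules of the two sides at ωB97M-V/def2-TZVP//B3LYP-D3(BJ)/def2-SVP in the gas phase for the difluoromethyl member, -33.5 kcal/mol, is lower than that for the 2-chlorophenyl member, -26.4 kcal/mol. Does the barrier go along with the share of its change that C5-O1 has made at the transition state?

In this pair the lower barrier in electronic energy above the separated molecules at ωB97M-V/def2-TZVP//B3LYP-D3(BJ)/def2-SVP in the gas phase goes with the smaller share of its change in bond order that C5-O1 has made at the transition state.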